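Start at the primary amide of `O=C(N)[C@@H]1CC[CH2:5][c:4]2[c:1](-[c:6]3[cH:2]cc(c[c:8]3Cl)Cl)[n:3][nH]c12`, case A: its carbon hangs from a saturated carbon ring, that ring is fused to a pyrazole, and the pyrazole carbon C1 carries a dichlorophenyl ring through C1-C6. Now start at the butyl chain of `c1(N(CCCC)CC)c2n(CC)[n:17][c:14]([c:13]2[n:10]c(C)c1)-[c:9]1[c:15]([Cl:16])cc(Cl)c[cH:11]1`, case B: the amino nitrogen also holds an ethyl group and sits on a pyridine ring with a methyl group, that pyridine is fused to a pyrazole whose nitrogen bears another ethyl, and the pyrazole carbon C14 carries a dichlorophenyl ring through C14-C9. Both geometries and energies were produced by OrbMol v2 (a neural network potential). The moving part looks the same in both drawings at first glance: a pyrazole carbon bonded to a phenyl carbon, with a chlorine para to the axis on the phenyl side. Each shows a rotation about the bond linking two aromatic rings, by way of the flat form. Around C1-C6 of case A, C4 belongs to a fused ring, N3 is bare, C8 bears a chlorine and C2 bears a hydrogen, and around C14-C9 of case B, C13 belongs to a fused ring, N17 is bare, C15 bears a chlorine and C11 bears a hydrogen. Here is the difference to keep in mind: C4 leads to a methylene group holding H5, while C13 is bonded directly to the ring nitrogen N10. On the other flank, N3 is bonded to a nitrogen holding hydrogen, and N17 to a nitrogen holding ethyl.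

Take the first molecule edge by edge. At the saddle point C4 of case A faces C2 and N3 faces C8. The twist about C1-C6 of case A goes from about 55° in the first minimum to 8° at the saddle and to about 55° in the second minimum. Where C4 of case A passes C2, the nearest approach is H5···H2 at 1.91 Å. Values are gas-phase electronic energy, counted from the first minimum. Crossing the plane here costs a barrier of 6.4 kcal/mol for case A. One starting conformer of each molecule was followed. Counted from the start, the final form of case A is 1.8 kcal/mol higher. The potential was built to copy ωB97M-V in def2-TZVPD.

Now the second molecule, read the same way. Going through the plane brings C13 of case B past C11 and N17 past C15. The twist of one ring against the other of case B is about 40° in the first minimum, 1° in the transition state and about 45° in the second minimum. Where C13 of case B passes C11, N10···H11 closes to 2.19 Å at the transition state, and on the edge where N17 of case B faces C15, the closest contact at the saddle point is N17···Cl16 at 2.91 Å. The path tops out at a saddle point 1.4 kcal/mol above the start for case B. Each molecule has one located transition state here, and more may exist. End minus start of case B is 0.0 kcal/mol, too little to call one the lower. From case B to case A the barrier goes up by 5.0 kcal/mol. Back on the drawings, the amide and the saturated ring belong to case A alone, and the amino chain and the pyridine to case B alone. These are different molecules, so a gap in barrier need not come from the axis alone.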